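`C[CH2:4][S:6][S@:9](c1ccccc1F)=[O:7]`

The ring of reacting atoms at the saddle point has five members, H4, C4, S6, S9 and O7, and the reaction as drawn contains them all: `C[CH2:4][S:6][S@:9](c1ccccc1F)=[O:7]>>C[CH:4]=[S:6].Fc1ccccc1[S:9][OH:7]`. As drawn, from left to right, this step is a syn elimination of a thiosulfinate over five centres, giving a thiocarbonyl compound and a sulfenic acid.

The reactant `C[CH2:4][S:6][S@@:9](=[O:7])c1ccccc1F` is a single molecule built around a link between two sulfur atoms, S6 and S9. S6 carries an ethyl group through C4, the carbon that bears H4 and a methyl group. S9 carries O7 as a doubly bonded oxygen and a benzene ring with fluorine on the carbon next to the one bound to S9; the drawing gives S9 a defined configuration. Three drawn bonds change: H4-C4 breaks, H4-O7 forms and S6-S9 breaks, which parts the molecule in two. C4-S6 rises to a double bond, and S9-O7 drops to a single bond. The products are `C[CH:4]=[S:6]`, in which C4 bears S6 as a thiocarbonyl sulfur, and `[OH:7][S:9]c1ccccc1F`, in which O7 bears the former H4 and S9 has two neighbours, O7 and the benzene ring.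

The class here is one where one molecule passes through the saddle point; the barriers stand above the reactant at its lowest located minimum, and B3LYP-D3(BJ)/def2-SVP, gas phase, supplied energies, geometries and harmonic frequencies. The energy that vibrations keep at absolute zero, the zero-point energy, differs between starting point and saddle point: that difference is added to the electronic barrier. This step's correction, -3.8 kcal/mol, is the barrier with zero-point energy, 13.2 kcal/mol, less the electronic barrier, 17.0 kcal/mol. A median correction of -3.5 kcal/mol comes from 96 counted steps of the class; the range -3.9 kcal/mol to -3.3 kcal/mol covers four of five; the step told here lies inside that range. Taking 3.5 kcal/mol off the electronic barrier of each of these steps gave the one with zero-point energy to within 0.4 kcal/mol in at least four cases in five: the margin to keep. Tried on this step: 17.0 kcal/mol with 3.5 kcal/mol taken off comes to 13.5 kcal/mol; the calculation gives 13.2 kcal/mol: 0.3 kcal/mol off, inside the margin. A basis as small as def2-SVP describes oxidised sulfur poorly. On the same geometries the more reliable ωB97M-V/def2-TZVP gives this step an electronic barrier of 28.9 kcal/mol.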